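I begin where the forecaster began, with this drawing: `c1(Cc2cc(cc(C(F)(F)F)c2)OC)sc(/[NH+:8]=[C:4](/c2ccc(F)cc2)C)nc1.[cH:2]1[c:9]([nH:3]cc1)C.c1(OP([O-])(=O)Oc2ccccc2)ccccc1>>c1cc(ccc1F)[C@:4]([NH:8]c1sc(Cc2cc(cc(OC)c2)C(F)(F)F)cn1)(C)[C@@H:2]1[C:9](=[NH+:3]C=C1)C.c1c(cccc1)OP(=O)([O-])Oc1ccccc1`.

The step is an addition of an indole or pyrrole to an iminium ion, with a phosphate beside both.

The forecaster pictured a protonated ketimine in an ion pair with the diphenyl phosphate. It pictured the neutral pyrrole attacking through C2. The forecaster reasoned that the pyrrole ring would become a cation with its charge shared between N3 and C9. The forecaster reasoned that no proton would move here, so the barrier would reflect the addition alone.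

The forecaster expected a price at C4, a ketimine carbon with a methyl group and an aryl ring. The forecaster judged this beta attack less favourable than alpha attack because the cation would be less delocalised. The methyl group on C9 should help with the positive charge. The phosphate should temper the electrophile through the proton on N8, and it could organise the transition state through the pyrrole nitrogen proton. The forecaster reasoned that the thiazole ring and the fluorinated aryl group would do little to quench the electrophile. The forecaster concluded with one figure for the barrier. The forecaster reasoned that an uphill step with a tamed electrophile would have a somewhat late transition state. It expected the forming bond to be clearly longer than a finished one.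

I turn to the calculation. I read the drawing once more for myself. C4-C2 forms. N8-C4 turns into a single bond. C2-C9 turns into a single bond. C9-N3 turns into a double bond.

The origin of the structures and energies is a neural network potential, OrbMol v2.

Numbers mean gas-phase free energy (Grimme's treatment of low modes, 1 atm and 298 K), measured from the path's first minimum, save where noted; at the start of the path the molecules form one complex.

I take the overall energy of the step now. The step carries an 11.3 kcal/mol reaction energy from start to end of the path, where the products stay together as an ion pair.

Next comes the height. The climb comes out as a barrier of 15.6 kcal/mol. The blind forecast of 16.0 kcal/mol for the barrier came out 0.4 kcal/mol too high. The path was followed from a single initial conformer.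

Now the bonds, one at a time. Wiberg bond orders come from GFN2-xTB.

I look at the ring. The saddle point has a C2-C9 bond order of 1.22 in the transition state and a C9-N3 bond order of 1.43.

I look at the other side of the new bond. There I find an N8-C4 bond order of 1.25.

I look at the new bond itself. It stands at a C4-C2 bond order of 0.42.

One question remains, the distance. The finished bond has a C4-C2 length of 1.60 Å at the path's product end. The forming bond has C4-C2 at 2.03 Å at the saddle point. The guess of 2.10 Å for C4-C2 proved 0.07 Å too long. The potential stands in for ωB97M-V/def2-TZVPD. The energy of the saddle point was raised by four tenths of a kcal/mol, a shift fitted to DFT on like steps.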